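`C[C:5](C)=[C:7](N)[C:3](=O)[CH2:8]N`

Look at the ring of four reacting atoms at the saddle point, C3, C7, C5 and C8, and keep them in view as you read this reaction: `C[C:5](C)=[C:7](N)[C:3](=O)[CH2:8]N>>C[C:5](C)([C:7](N)=[C:3]=O)[CH2:8]N`. The steps classed with this one are steps that start from one molecule, taken from two public data sets and computed anew; they share one pattern of bonds with it: a carbon-carbon bond forms, a carbon-carbon bond breaks, a carbon-carbon single bond becomes a double bond and a carbon-carbon double bond becomes a single bond. In the steps of one class the same bonds change and the same ones share an atom; the members have at most 10 non-hydrogen atoms. What is the starting molecule? It is an open-chain ketone with a carbon-carbon double bond next to its carbonyl group. C3 is the carbonyl carbon, joined to oxygen by a double bond. On one side of C3 stands C7, which bears an amino group and is doubly bonded to C5. And what does C5 carry? Two methyl groups. On the other side of C3 stands C8, a methylene carbon with an amino group of its own. Which bonds change, then? C8-C3 breaks and C8-C5 forms. C3-C7 rises to a double bond, and C7-C5 drops to a single bond. What do you have in the product? You have a ketene: C3 now bears two double bonds, one to oxygen and one to C7. C5 is now a quaternary carbon, bonded to two methyl groups, to C7 and to C8. The two barriers are taken from the minimum at the reactant end of the path; one level serves throughout, B3LYP-D3(BJ)/def2-SVP in the gas phase, for geometries and harmonic frequencies too; in this class one molecule passes through the saddle point. The energy that vibrations keep at absolute zero, the zero-point energy, differs between starting point and saddle point: that difference is added to the electronic barrier. -2.8 kcal/mol: that is the correction of this step, whose barrier is 77.1 kcal/mol in electronic energy and 74.3 kcal/mol with zero-point energy. The class is counted over 812 steps: their median correction is -2.6 kcal/mol, and four in five of them fall between -3.5 kcal/mol and -1.4 kcal/mol; the step told here lies inside that range. The rule to carry over: electronic barrier less 2.6 kcal/mol gives the barrier with zero-point energy, within 1.2 kcal/mol for at least four in five counted steps. Here: 74.5 kcal/mol with the median correction, 74.3 kcal/mol by the calculation: 0.2 kcal/mol apart, inside the margin.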